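A silyl group and a cyclobutyl group flank the carbonyl carbon in the reaction as drawn, `C1CC([C:3](=[O:9])[SiH3:2])C1>>C1CC([C:3][O:9][SiH3:2])C1`. As drawn, from left to right, this step is a 1,2-shift of silicon from carbon to oxygen in an acylsilane. In the reactant, C3 is double-bonded to O9 and single-bonded to Si2 and to one ring carbon. Si2 bears three hydrogens besides C3. The ring is a cyclobutane, four carbons with no other atom in it. The ring carbon attached to C3 bears one hydrogen. O9 has C3 as its sole partner in the reactant. The new bond is Si2-O9, and Si2-C3 breaks. C3-O9 drops to a single bond. In the product, O9 bridges Si2 and C3. C3 has two neighbours there, O9 and the ring carbon, and carries no hydrogen: as drawn it is a neutral carbene carbon. The level is B3LYP-D3(BJ)/def2-SVP throughout, and the kind of energy is electronic; barriers are heights above the reactant at its lowest located minimum; nothing was optimised in a solvent model: the gas-phase geometries are kept, and the energy in such a model is computed on them as they are. This step's barrier is 37.0 kcal/mol in the gas phase and 38.0 kcal/mol in a conductor-like polarizable continuum model of acetonitrile; that makes a shift of +1.0 kcal/mol. In the class as counted, 105 steps, the shift of the barrier has +1.0 kcal/mol as its median and +0.2 kcal/mol to +1.7 kcal/mol as the span of eight in ten; this step belongs to those counted and lies within that span. As for a further step of this class, the estimate of the barrier in the conductor-like model of acetonitrile is the value in the gas phase plus 1.0 kcal/mol; the margin on that is 0.8 kcal/mol (so far does the span reach from its median); the margin takes up the spread of the shift: how near a continuum model comes to a real solvent is another matter; the margin of this class is larger than half of its median shift (0.8 kcal/mol against 1.0 kcal/mol): in eight of ten counted steps the barrier shifts the same way, by +0.2 kcal/mol at one end and +1.7 kcal/mol at the other. For the step at hand, 37.0 kcal/mol plus 1.0 kcal/mol gives 38.0 kcal/mol, the very value computed in the conductor-like model of acetonitrile, to the tenth; without the 1.0 kcal/mol of the rule the gap is 1.0 kcal/mol. This step's gas-phase barrier is better taken from ωB97M-V/def2-TZVP, which on the same geometries gives 29.7 kcal/mol.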